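`O=[N+]([O-])c1cccc([C@H:3]2[CH:4]=[CH:8][CH2:7][S@@:1](=O)[O:5]2)c1>>O=[N+]([O-])c1cccc(/[CH:3]=[CH:4]/[CH:8]=[CH2:7])c1.O=[S:1]=[O:5]`

`CC[C@@H:3]1[CH:4]=[CH:8][CH2:7][S@:1](=O)[O:5]1>>CC/[CH:3]=[CH:4]/[CH:8]=[CH2:7].O=[S:1]=[O:5]`

The pair shown is made of two reactions of a single class: from left to right as drawn, a retro-hetero-Diels-Alder loss of sulfur dioxide from a sultine to a diene each time.

The two structures differ at one position: the 3-nitrophenyl member carries a 3-nitrophenyl group on C3, where the ethyl member carries an ethyl group. On the left-hand side of each reaction stands a single molecule, a sultine whose ring of six atoms runs C3, C4, C8, C7, S1, O5 and back to C3. C4 and C8 share the ring's double bond, C7 is a methylene carbon, and S1 bears an oxygen outside the ring in addition to O5. On the right-hand side stand two molecules: a diene with the chain C3, C4, C8, C7, and sulfur dioxide, which holds S1, O5 and that outer oxygen. In both members, C7-S1 breaks and C3-O5 breaks, which opens the ring and parts the two molecules. C4-C3 rises to a double bond, and C7-C8 rises to a double bond. C8-C4 drops to a single bond. O5-S1 rises to a double bond. The changed group sits directly on C3, an atom whose bonds change: on the left-hand side C3 is the ring carbon that bears O5, and on the right-hand side it is a terminal carbon of the diene. In the 3-nitrophenyl member a phenyl ring carbon is bound to C3, and the nitro group stands further off, at the meta position of that ring. In the ethyl member the methylene carbon of the ethyl group is bound to C3, and its methyl carbon stands one bond further off.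

One definition serves both members: right-hand side less left-hand side, taken between the separate, relaxed molecules of the two sides; the reaction energies compared are electronic ones, from the single level B3LYP-D3(BJ)/def2-SVP; in the solvent model no structure is relaxed again: reactants and products stand as optimised in the gas phase; a difference of 1.0 kcal/mol or less is too close to call; above that, the lower reaction energy is the more negative or less positive one.

In the gas phase the 3-nitrophenyl member shows a reaction energy of 10.4 kcal/mol, the ethyl member one of 15.6 kcal/mol, so that the 3-nitrophenyl member lies 5.2 kcal/mol lower.

The 3-nitrophenyl member's reaction energy in a conductor-like polarizable continuum model of acetonitrile amounts to 10.3 kcal/mol, the ethyl member's to 16.2 kcal/mol: a difference of 5.9 kcal/mol, and the 3-nitrophenyl member lies lower.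

On paper, the ethyl member's reaction forwards and the 3-nitrophenyl member's backwards add up to an exchange, whose energy is the ethyl member's reaction energy less the 3-nitrophenyl member's.

The shifts from the gas phase to the conductor-like model of acetonitrile are -0.1 kcal/mol (the 3-nitrophenyl member) and +0.6 kcal/mol (the ethyl member); the difference was +5.2 kcal/mol and becomes +5.9 kcal/mol: a change of 0.7 kcal/mol.

For 240 pairs from 221 reactions of the class, signs aside, the median is 0.6 kcal/mol for a reaction energy's shift and 0.3 kcal/mol for a difference's change, and 0.7 kcal/mol bounds the change in eight pairs out of ten; 132 pairs can be ranked in the gas phase, and in the conductor-like model of acetonitrile the ranking is unchanged in 120, reversed in none and lost, as too close, in 12; this pair was itself counted.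

Given a further pair from this class, the difference in the gas phase serves as the estimate in the conductor-like model of acetonitrile, to within 0.7 kcal/mol eight times out of ten; in 120 of the 132 ranked pairs the lower member stays the same; the 0.3 kcal/mol of a difference compares with 0.6 kcal/mol for a reaction energy on its own: at least double; the accuracy of the continuum model is not what these counts test.

This pair's own difference changes by 0.7 kcal/mol between the two settings, within the rule's 0.7 kcal/mol; and the 3-nitrophenyl member keeps the lower reaction energy from the gas phase to the conductor-like model of acetonitrile.

How often such an estimate holds was counted on some computed cases of the class; for further cases it may hold less often.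

A basis as small as def2-SVP describes oxidised sulfur poorly. With the geometries unchanged, a better level, ωB97M-V/def2-TZVP, gives gas-phase reaction energies of +5.5 kcal/mol for the 3-nitrophenyl member and +9.7 kcal/mol for the ethyl member.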